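On the azide side of `N#CC[N:2]=[N+:3]=[N-:1].O=[N+]([O-])[CH:9]=[CH2:6]>>N#CC[N:2]1[N:3]=[N:1][C@H:9]([N+](=O)[O-])[CH2:6]1`, a cyanomethyl group sits on N2, and the chain runs on from N2 through the central N3 to the terminal N1, which bears no substituent. On the alkene side, a nitro group and one hydrogen sit on C9, while C6 is a methylene end with two hydrogens. The cyano group stands one carbon away from N2 and is drawn unchanged on both sides of the arrow.

What do the formal charges look like in the reactants? In `N#CC[N:2]=[N+:3]=[N-:1]` as drawn, N3 carries a plus and N1 a minus, and the chain has the double bonds N2-N3 and N3-N1. The nitro group of `[CH2:6]=[CH:9][N+](=O)[O-]` has a plus on its nitrogen and a minus on one oxygen, and it still has both in the product. The alkene itself is the double bond C6-C9.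

Which atoms end up joined? The product is `N#CC[N:2]1[CH2:6][C@@H:9]([N+](=O)[O-])[N:1]=[N:3]1`, and in it N2 is bonded to C6 and N1 to C9. So the nitrogen with the cyanomethyl group ends on the methylene carbon, and the unsubstituted terminal nitrogen ends on the carbon with the nitro group.

What ring is that? The product ring has five atoms, three nitrogens and two carbons, in the sequence N2, N3, N1, C9, C6. The cyanomethyl group stays on N2 outside the ring, and the nitro group stays on C9, which is a stereocentre as drawn.

What becomes of the old double bonds? N2-N3 drops to a single bond, and C6-C9 drops to a single bond. N3-N1 is drawn double on both sides. The formal charges on N3 and N1 are gone from the drawn product. In the calculation, the reacting atoms form a ring of five atoms at the saddle point.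

How high is that saddle point?

Energies are electronic, at B3LYP-D3(BJ)/def2-SVP; the barrier is counted from the complex of the two partners; each number in a solvent rests on single points at the gas-phase geometries and is set against the gas phase; 0.5 kcal/mol or less counts as about the same. The calculation finds a barrier of 17.4 kcal/mol in the gas phase for this step.

For acetonitrile, the conductor-like model lowers the barrier by 1.9 kcal/mol; SMD lowers it by 2.6 kcal/mol. For toluene, the conductor-like model lowers the barrier by 0.9 kcal/mol; SMD lowers it by 1.4 kcal/mol. Acetonitrile leaves the barrier 1.0 kcal/mol below where toluene leaves it, both in the conductor-like model.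

Charges are IAO charges. The labelled atoms are N1, N2 and N3 of the azide chain and C6 and C9 of the alkene: N2-C6 forms, N1-C9 forms, N2-N3 drops to a single bond and C6-C9 drops to a single bond. Signs aside, the labelled atoms bear 0.26 e less charge at the transition state than at the reactant end of the path. In every 100 steps computed alike whose labelled atoms bear over 0.10 e less charge, signs aside, at the transition state, acetonitrile in the conductor-like model lowers the barrier in 31, raises it in 33 and leaves it about the same in 36: this step belongs to the 31 with the lower barrier; in SMD acetonitrile lowers this step's barrier.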